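Two bonds have to form in `c1ccc([C:9]#[N+:8][S-:4])cc1.COC[C:3](C)=[CH2:1]>>COC[C@:3]1(C)[C:9](c2ccccc2)=[N:8][S:4][CH2:1]1`: C9-C3 and S4-C1. The step drawn here, read from left to right, is a 1,3-dipolar cycloaddition of a nitrile sulfide to an alkene. Partner A is `[S-:4][N+:8]#[C:9]c1ccccc1`, which bears S4, N8 and C9, and partner B is `[CH2:1]=[C:3](C)COC`, which bears C1 and C3. C9 carries the phenyl group and is joined to N8, which is joined to S4. C3 bears a methyl group and a methoxymethyl group, and C1 is a methylene end. C9-N8 is drawn triple on the left and double on the right, and C3-C1 drops to a single bond. The product holds a five-membered ring. How many stages does the path have, how long are the new bonds at the transition state, and how far has each come?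

The path runs in one stage. The optimised saddle point has a single imaginary frequency of 360i cm-1 and lengths of 2.29 Å for C9-C3 and 2.60 Å for S4-C1 at the transition state. The path ends with C9-C3 measuring 1.55 Å at the product end of the path and S4-C1 measuring 1.84 Å. By bond order is meant the Wiberg bond order in the IAO basis, by charge the IAO charge, at B3LYP-D3(BJ)/def2-SVP. Which bond order does each new bond reach at the saddle point? The structure has a C9-C3 bond order of 0.28 at the transition state and an S4-C1 bond order of 0.32. C9-C3 stands at 29% of its change in bond order, and S4-C1 stands at 33% of its change in bond order. S4-C1 and C9-C3 are about equally far along at the transition state, with a synchronicity of 0.94 at the transition state. The two multiple bonds of the partners appear there with a C9-N8 bond order of 2.14 at the transition state and a C3-C1 bond order of 1.56. Where does this point lie between reactant and product? On average the two forming bonds stand at 31% of their change in bond order, and the transition state is early.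

Unless the sentence names something else, read every energy as free energy (harmonic, 1 M) at ωB97M-V/def2-TZVP on geometries from B3LYP-D3(BJ)/def2-SVP in the gas phase and every barrier as measured from the separated molecules. Which pairing of frontier orbitals lies closer in energy? The gap from the HOMO of partner A to the LUMO of partner B at B3LYP-D3(BJ)/def2-SVP, 5.9 eV, is larger than the gap from the HOMO of partner B to the LUMO of partner A at B3LYP-D3(BJ)/def2-SVP, 5.1 eV. What happens to the charge on S4 on the way to the saddle point? The calculation has -0.10 e on S4 at the reactant end of the path and 0.05 e on S4 at the transition state. For C1 the pair is -0.32 e on C1 at the reactant end of the path and -0.29 e on C1 at the transition state. What does it cost, in electronic energy, to bend each partner into its shape at the transition state? The electronic distortion energy of partner B at B3LYP-D3(BJ)/def2-SVP in the gas phase, 9.4 kcal/mol, is smaller than that of partner A, 18.3 kcal/mol. Against this cost stands an electronic interaction energy of -19.3 kcal/mol between the two distorted partners at the transition state at B3LYP-D3(BJ)/def2-SVP in the gas phase. How high is the barrier, then? The calculation gives a 24.0 kcal/mol barrier in free energy (harmonic, 1 M) above the separated molecules at ωB97M-V/def2-TZVP//B3LYP-D3(BJ)/def2-SVP in the gas phase. And where does the step end? The step ends with a reaction energy that comes to -33.0 kcal/mol in free energy (harmonic, 1 M) between the separate, relaxed molecules of the two sides at ωB97M-V/def2-TZVP//B3LYP-D3(BJ)/def2-SVP in the gas phase.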